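I begin with the drawing: `[C@@H:1]([O:2][C:4](=[O:8])C)(c1cc(OC)c(cc1)OC[C@@H](CN1CCCCC1)O)[CH2:6]C>>O[C@H](CN1CCCCC1)COc1c(cc(cc1)/[CH:1]=[CH:6]/C)OC.[OH:8][C:4](C)=[O:2]`. As drawn, the step is a loss of acetic acid from an acetate. The forecaster pictured one cyclic transition state with O8 reaching back for H6 on C6. The forecaster reasoned that C1-O2 should stretch well beyond the proton transfer. It reasoned that the transition state should look like a tight ion pair with a developing cation at C1. To the forecaster, C1 was a secondary benzylic centre with an alkoxy group para to it. The forecaster reasoned that this para oxygen should stabilise the positive charge at C1. That should bring the barrier down. The forecaster expected little effect from the meta methoxy group. The forecaster judged that the amino alcohol side chain should stay out of this step. It thought the ring closure would freeze only a few rotations. The forecaster concluded that the free energy correction should be small. Then the proton. The forecaster reasoned that C6-H6 should be substantially stretched because C6 would be a poor carbon acid until the cation had developed. The proton was thought to sit between C6 and O8, slightly closer to C6.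

I leave the forecast there and read the drawing for myself. O8-H6 forms. C1-O2 and C6-H6 break. C6-C1 becomes a double bond. O2-C4 turns into a double bond and C4-O8 becomes single. Two products come from the one reactant. The amino alcohol side chain is drawn the same on both sides.

Now I need a height. Gas-phase free energy (low modes treated after Grimme, 1 atm and 298 K) is meant, counted from the starting minimum. Energies and geometries were taken from the neural network potential OrbMol v2. The potential approximates ωB97M-V/def2-TZVPD. Electronic energies were corrected by a small network trained on like steps at the potential's target DFT level. The calculation yields an activation barrier of 39.2 kcal/mol. The blind guess of 38.0 kcal/mol for the barrier came out 1.2 kcal/mol too low. Next comes a 2.7 kcal/mol reaction energy between the two end minima, where the products stay together as one complex. The barrier rests on one initial conformer.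

On to the changing bonds. Wiberg bond orders stem from GFN2-xTB. I commit to C1-O2 now, and the optimised structures show C1-O2 measuring 1.46 Å at the path's reactant end and C1-O2 at 2.21 Å at the transition state. I attach a bond order of 0.19 for C1-O2 to that picture. Around C4 I find a bond order of 1.40 for C4-O8 and a bond order of 1.52 for O2-C4. For the carbon-carbon bond I record a bond order of 1.33 for C6-C1.

The proton is what remains. For C6-H6 I read C6-H6 at 1.09 Å at the start of the path and C6-H6 at 1.24 Å in the transition state. The forecast of 1.28 Å for C6-H6 ended up 0.04 Å too long. Here I add a bond order of 0.53 for C6-H6. The bond that forms on the oxygen side carries a bond order of 0.27 for O8-H6. The computed structures give O8-H6 at 0.98 Å at the product end of the path and O8-H6 at 1.43 Å at the saddle point. The guess of 1.36 Å for O8-H6 proved 0.07 Å too short. Thermal terms were taken from the potential without the correction.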